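Which of the two carbon bridges of `N#C[C:2]1=[C:6](c2ccoc2)[C@@H:4]2O[C@H:7]1[CH:9]=[CH:3]2` is lost over the lower barrier, and by what gap?

The structure as drawn has two bridgeheads, C4 and C7, linked by an oxygen atom and by two carbon bridges. One bridge is C6 and C2, with C6 bonded to C4 and C2 bonded to C7. The cyano group sits on C2 and the furyl group sits on C6. The other bridge is C3 and C9, with C3 bonded to C4 and C9 bonded to C7, and these two carbons bear hydrogens and nothing else. Each bridge is drawn as a carbon-carbon double bond.

The fork runs as follows. Losing the substituted bridge breaks C4-C6 and C7-C2: `N#C[C:2]1=[C:6](c2ccoc2)[C@@H:4]2O[C@H:7]1[CH:9]=[CH:3]2>>N#C[C:2]#[C:6]c1ccoc1.o1[cH:4][cH:3][cH:9][cH:7]1`. What leaves is the alkyne `N#CC#Cc1ccoc1`, and the remaining atoms close up to furan, `[cH:9]1[cH:3][cH:4]o[cH:7]1`. In that furan C4-C3 and C9-C7 rise to double bonds and C3-C9 drops to a single bond, while in the alkyne C6-C2 rises to a triple bond. Losing the bare bridge breaks C4-C3 and C7-C9: `N#C[C:2]1=[C:6](c2ccoc2)[C@@H:4]2O[C@H:7]1[CH:9]=[CH:3]2>>N#C[c:2]1[c:6](-c2ccoc2)[cH:4]o[cH:7]1.[CH:3]#[CH:9]`. This gives acetylene, `C#C`, and the substituted furan `N#C[c:2]1[cH:7]o[cH:4][c:6]1-c1ccoc1`. Here C4-C6 and C2-C7 rise to double bonds and C6-C2 drops to a single bond, while C3-C9 rises to a triple bond.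

From these structures one would expect the groups on the departing carbons to decide the matter. The forecaster reasoned that the cyano and furyl groups should stabilise the electron density developing at C2 and C6. It reasoned that the emerging triple bond would also gain from conjugation at both ends. It reasoned that C3 and C9 would have nothing to stabilise their stretched bonds. The forecaster thought that acetylene would be a poor partner that would form reluctantly. Either path should draw a similar driving force from the furan it forms. The forecaster expected that the more substituted bridge would leave over the lower barrier; it expected a definite gap between the two barriers as well.

Unless something else is named, an energy here is an electronic energy at ωB97M-V/def2-TZVP on geometries from B3LYP-D3(BJ)/def2-SVP in the gas phase, and a barrier is counted from the reactant at its lowest located minimum. Now the barriers. The blind forecast that the loss of more substituted bridge path would have the lower barrier holds: the barrier in electronic energy above the reactant at its lowest located minimum at ωB97M-V/def2-TZVP//B3LYP-D3(BJ)/def2-SVP in the gas phase on the loss of more substituted bridge path, 41.4 kcal/mol, is lower than that on the loss of less substituted bridge path, 44.2 kcal/mol. As for their separation, the blind forecast of 6.0 kcal/mol for the gap by which the loss of more substituted bridge path would lie below the other, both barriers taken in electronic energy above the reactant at its lowest located minimum at ωB97M-V/def2-TZVP//B3LYP-D3(BJ)/def2-SVP in the gas phase, came out 3.2 kcal/mol too large. In the calculation, the barrier in electronic energy above the reactant at its lowest located minimum at ωB97M-V/def2-TZVP//B3LYP-D3(BJ)/def2-SVP in the gas phase of the loss of less substituted bridge path lies 2.8 kcal/mol above that of the loss of more substituted bridge path. On these barriers, the loss of more substituted bridge path is favoured over the loss of less substituted bridge path, of the paths computed.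

The transition states come next, and with them the bonds that break. Bond orders are Wiberg bond orders in the IAO basis and charges are IAO charges, at B3LYP-D3(BJ)/def2-SVP. For the departure of the substituted bridge, C4-C6 has covered 54% of the way to its product bond order at the transition state of the loss of more substituted bridge path, and C7-C2 has covered 66% of the way to its product bond order. The transition state of the loss of more substituted bridge path is central. For the departure of the bare bridge, C4-C3 has covered 62% of the way to its product bond order at the transition state of the loss of less substituted bridge path, and C7-C9 has covered 60% of the way to its product bond order. At the transition state of the loss of less substituted bridge path, C4-C3 and C7-C9 are about equally far along, and the transition state of the loss of less substituted bridge path is late.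

Next, the departing carbons at the saddle point. The substituted bridge has a charge of -0.13 e on C2 at the transition state of the loss of more substituted bridge path and a charge of -0.01 e on C6. The bare bridge has a charge of -0.21 e on C9 at the transition state of the loss of less substituted bridge path and a charge of -0.21 e on C3. At the bridgeheads, the two paths are about the same in the charge on C4 and the charge on C7, all at the transition state.

Then come the two product sides, taken as separate molecules. The reaction energy in electronic energy between the separate, relaxed molecules of the two sides at ωB97M-V/def2-TZVP//B3LYP-D3(BJ)/def2-SVP in the gas phase on the loss of less substituted bridge path, 20.3 kcal/mol, is higher than that on the loss of more substituted bridge path, 19.0 kcal/mol.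

One further pair of barriers comes from the method used for the geometries. The barrier in electronic energy above the reactant at its lowest located minimum at B3LYP-D3(BJ)/def2-SVP in the gas phase on the loss of more substituted bridge path, 34.4 kcal/mol, is lower than that on the loss of less substituted bridge path, 40.3 kcal/mol.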